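Frontier orbitals come first, and they need two names. Partner A is `C[Si:2]Cl`, which bears Si2, and partner B is `C[SiH:9](C)C1CCCC1`, which bears H9 and Si9. I write down the HOMO of partner A at -6.4 eV at B3LYP-D3(BJ)/def2-SVP and the LUMO of partner A at -2.6 eV at B3LYP-D3(BJ)/def2-SVP. Beside them go the HOMO of partner B at -7.5 eV at B3LYP-D3(BJ)/def2-SVP and the LUMO of partner B at 1.1 eV at B3LYP-D3(BJ)/def2-SVP. Which pairing of filled and empty orbital lies closer? The gap from the HOMO of partner A to the LUMO of partner B at B3LYP-D3(BJ)/def2-SVP, 7.6 eV, is larger than the gap from the HOMO of partner B to the LUMO of partner A at B3LYP-D3(BJ)/def2-SVP, 4.9 eV. I keep that and turn to the drawing.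

The step reads `C[Si:2]Cl.C[SiH:9](C)C1CCCC1>>C[Si@@H:2](Cl)[Si:9](C)(C)C1CCCC1`. As drawn, from left to right, this step is an insertion of a silylene into the Si-H bond of a hydrosilane. The silylene in this step bears a chlorine atom on its silicon.

Now the bonds, one at a time. Si2-Si9 forms. Si2-H9 forms. Si9-H9 breaks. So H9 moves from Si9 to Si2, and the two silicon atoms end up joined. Si2 keeps its methyl group. Si9 keeps two methyl groups and the cyclopentyl group. That gives me my questions. Is there one stage or more? How long are the three bonds at the saddle point? How far has each come? How high is the climb, and where does it end?

I take them in order. The path has a single stage. The saddle point has 2.44 Å for Si2-Si9 and 1.66 Å for Si2-H9 and 1.76 Å for Si9-H9 at the transition state. For scale, the path starts with an Si9-H9 distance of 1.55 Å at the reactant end of the path and finishes with an Si2-Si9 distance of 2.35 Å at the product end of the path and an Si2-H9 distance of 1.49 Å.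

Lengths alone leave progress open, so I need bond orders. Bond orders are Wiberg bond orders in the IAO basis, at B3LYP-D3(BJ)/def2-SVP. How far along is the set of three? On average the three forming and breaking bonds stand at 53% of their change in bond order at the transition state. At the transition state, Si2-H9 and Si9-H9 are about equally far along. Where does that place the saddle point? This is a central transition state. Which motion carries the crossing? The structure has a single imaginary frequency of 287i cm-1, and of the stretching of the three forming and breaking bonds in the imaginary mode, Si9-H9 makes up 75%.

Next, the price of reaching that shape. Unless something else is named, barriers are counted from the complex of the two partners and given in electronic energy, in the gas phase, at ωB97M-V/def2-TZVP//B3LYP-D3(BJ)/def2-SVP. For the first partner I pay 1.4 kcal/mol of electronic energy to distort partner A into its transition-state shape at B3LYP-D3(BJ)/def2-SVP in the gas phase. For the second I pay 24.3 kcal/mol of electronic energy to distort partner B into its transition-state shape at B3LYP-D3(BJ)/def2-SVP in the gas phase. Against that stands an electronic interaction energy of -26.2 kcal/mol between the two distorted partners at the transition state at B3LYP-D3(BJ)/def2-SVP in the gas phase.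

How high is the climb, then? The calculation puts it at a barrier that comes to 8.6 kcal/mol in electronic energy above the complex of the two partners at ωB97M-V/def2-TZVP//B3LYP-D3(BJ)/def2-SVP in the gas phase. And the end of the step? The computed path finishes with a reaction energy that comes to -35.5 kcal/mol in electronic energy between the minima at the two ends of the path at ωB97M-V/def2-TZVP//B3LYP-D3(BJ)/def2-SVP in the gas phase.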